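`CC(C)OC[C:6]1([F:4])[N:7]=[N:9]1`

The reacting carbon C6 carries the fluorine F4 and a methylene group, whose oxygen bears an isopropyl group, and it is bonded to both N7 and N9: `CC(C)OC[C:6]1([F:4])[N:7]=[N:9]1>>CC(C)OC[C:6][F:4].[N:7]#[N:9]`. As drawn, from left to right, this step is a loss of dinitrogen from a diazirine to a carbene. The reactant holds a three-membered ring of one carbon and two nitrogen atoms, with a double bond between the nitrogens. Neither N7 nor N9 bears a substituent, and C6 bears no hydrogen. The ether oxygen stands one carbon away from C6. Two bonds break, C6-N7 and C6-N9, and the ring is gone. N7-N9 rises to a triple bond, and the two nitrogens form a separate molecule of dinitrogen. The carbene carbon C6 now bears two substituents, F4 and the methylene carbon. Both barriers start from the reactant at its lowest located minimum; B3LYP-D3(BJ)/def2-SVP, gas phase, is the level of geometries, harmonic frequencies and energies alike; in this class one molecule passes through the saddle point. At absolute zero the vibrations still hold energy, the zero-point energy; its change up to the saddle point corrects the electronic barrier. This step's barrier: 36.6 kcal/mol in electronic energy, 34.2 kcal/mol with zero-point energy; the correction is -2.4 kcal/mol. Four in five of 106 counted steps of the class show a correction from -2.4 kcal/mol to -1.7 kcal/mol, median -2.2 kcal/mol; this step's correction lies at the lower end of that range. With only the electronic barrier of a further step in hand: take off 2.2 kcal/mol, keep 0.5 kcal/mol as margin; at least four of five counted steps lay inside. 36.6 kcal/mol less 2.2 kcal/mol leaves 34.4 kcal/mol; computed: 34.2 kcal/mol; the gap, 0.2 kcal/mol, lies inside the margin.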